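`CC(=O)[CH:9]=[N+:2]=[N-:5].c1coc([C:6]#[CH:3])n1`

Which bonds have to be made and broken, with C9, N2, N5, C6 and C3 as the labelled atoms? The step as drawn is `CC(=O)[CH:9]=[N+:2]=[N-:5].c1coc([C:6]#[CH:3])n1>>CC(=O)[C@@H:9]1[N:2]=[N:5][C:6](c2ncco2)=[CH:3]1`.

The step drawn here, read from left to right, is a 1,3-dipolar cycloaddition of a diazo compound to an alkyne.

What are the molecules? On the left stands the diazo compound `CC(=O)[CH:9]=[N+:2]=[N-:5]`, a chain in which C9 is double-bonded to N2 and N2 to N5, with a formal positive charge on N2 and a formal negative charge on N5. Beside it stands the alkyne `[CH:3]#[C:6]c1ncco1`, with a triple bond between C6 and C3. On the right stands one molecule, `CC(=O)[C@H:9]1[CH:3]=[C:6](c2ncco2)[N:5]=[N:2]1`, with a ring of five atoms, C9, N2, N5, C6 and C3, and no formal charges.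

Which bonds are new, and which are gone? C9-C3 and N5-C6 are new bonds, and they close the ring. C9-N2 drops to a single bond, and C3-C6 drops to a double bond. No pair of atoms bonded on the left comes apart.

What sits at these atoms? C9 carries a hydrogen and an acetyl group, and the product is drawn with C9 as a stereocentre. C3 carries a hydrogen. C6 carries an oxazole ring, bonded through the ring carbon between its oxygen and its nitrogen.

All energies are electronic energies in the gas phase; by reaction energy is meant the difference between the separate, relaxed molecules of the two sides; the geometries come from B3LYP-D3(BJ)/def2-SVP and stay the same at both levels.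

The reaction energy of this step is -46.3 kcal/mol at M06-2X/def2-TZVP, -51.4 kcal/mol at ωB97M-V/def2-TZVP, a shift of -5.1 kcal/mol.

For this class (479 counted steps), the median shift is -5.3 kcal/mol, with eight of ten between -6.2 kcal/mol and -4.4 kcal/mol; this step, one of those counted, lies inside that span.

As to a further step of the class, the class's rule gives its reaction energy at ωB97M-V/def2-TZVP as the one at M06-2X/def2-TZVP less 5.3 kcal/mol, give or take 0.9 kcal/mol, as far as that span reaches from the median; it is the shift's spread that the margin measures: how near either level comes to the true value is another matter.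

Worked on this step, -46.3 kcal/mol less 5.3 kcal/mol makes -51.6 kcal/mol; the value computed at ωB97M-V/def2-TZVP is -51.4 kcal/mol; the difference, 0.2 kcal/mol, is inside the margin.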